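Which of the numbers I keep seeing is the barrier of this step?

Take the bonds that have to be made and broken, and read them off the drawing: `c1c(c(cc(CNC(=O)c2cc3c([nH]2)cc(Cl)n[c:3]3[Cl:6])n1)C)-c1c(nn(c1)C)C.C1C[NH:2]CC1>>N(C(=O)c1cc2c([nH]1)cc(Cl)n[c:3]2[NH+:2]1CCCC1)Cc1cc(C)c(cn1)-c1cn(nc1C)C.[Cl-:6]`. C3-N2 forms and C3-Cl6 breaks. The pyrrolidine brings N2, the one nitrogen of its five-membered ring. In the substrate, C3 is a ring carbon bonded to the ring nitrogen, and it bears Cl6. The other chlorine on that ring stays in place. In the product, N2 keeps its hydrogen and carries a positive formal charge, and Cl6 stands apart as a chloride ion.

In kind, the step is an attack of a neutral amine at a heteroaryl carbon that bears chlorine.

So let us put the open questions plainly. How high is the saddle point between these structures? What happens to that height when the kind of energy changes? And from where is it counted?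

We need one agreement before any number: the measure is gas-phase electronic energy, from the separate molecules, unless noted. The neural network potential OrbMol v2 supplied the geometries and energies.

Begin with the bare electronic energy, where the step has a barrier that comes to 15.7 kcal/mol in electronic energy above the separated molecules. The path started from one starting conformer.

Now change the kind of energy. Low modes after Grimme means that the entropy of each vibration lies between that of a harmonic oscillator and that of a free rotor, the softer vibrations sitting closer to the rotor, while zero-point energy and enthalpy stay harmonic. In free energy the same saddle point has a barrier that comes to 31.9 kcal/mol in free energy (Grimme's treatment of low modes, 298 K, 1 atm) above the isolated molecules. Set that beside the electronic figure: free energy instead of electronic energy lifts the barrier measured from the separate molecules by 16.2 kcal/mol.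

Then comes the zero of the count. Two partners offer two zeros, the molecules apart and the pair bound to each other. Back in electronic energy, the second zero gives a barrier that comes to 21.9 kcal/mol in electronic energy above the two partners' complex. The electronic barrier is 6.2 kcal/mol higher from the complex of the two partners than from the separate molecules. In free energy, the same zero gives a barrier that comes to 24.5 kcal/mol in free energy above the two partners' complex.

Where does the step lead? It has a -16.7 kcal/mol reaction energy in electronic energy from the first minimum to the last, with the products together as an ion pair (a count that starts at the reactant complex). The potential stands in for ωB97M-V/def2-TZVPD. A fit to DFT on like steps lowered the energy of the saddle point by three tenths of a kcal/mol.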